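`N[C:10](=[O:3])[CH3:11].C[CH2:6][C:9](C)(O)[OH:2]>>C[C:9](O)=[O:2].C[CH3:6].N[C:10]([OH:3])=[CH2:11]` On the way to the transition state, does the methylene carbon of the ethyl group on the diol show the largest change of charge toward the negative side? The drawing shows an amide with a methyl group at its carbonyl carbon, and a geminal diol whose central carbon also bears a methyl and an ethyl group. The products are a carboxylic acid, ethane and the enol form of the amide. C6-H11 and H2-O3 form; C11-H11, O2-H2 and C9-C6 break. The reacting atoms close a ring of eight atoms at the transition state. In the calculation, where the path begins and where it ends, the molecules lie side by side in one complex.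

Reactant end of the path, transition state, product end: in that order, the named atoms' IAO charges, at B3LYP-D3(BJ)/def2-SVP, in e: H11 0.15, 0.17, 0.13; C11 -0.45, -0.50, -0.48; C10 0.45, 0.41, 0.32; O3 -0.48, -0.56, -0.49; H2 0.33, 0.34, 0.35; O2 -0.58, -0.44, -0.47; C9 0.42, 0.51, 0.54; C6 -0.25, -0.45, -0.37. C6 is the methylene carbon of the ethyl group, bonded to the diol carbon C9 in the drawn reactant and to the former H11 in ethane; the largest shift toward negative charge among the named atoms on the way to the transition state is C6's: 0.20 e. O2 is the hydroxyl oxygen of the diol that bears H2 and is drawn as the carbonyl oxygen of the acid; the largest shift toward positive charge among the named atoms on the way to the transition state is O2's: 0.14 e. Taken together, the named atoms bear more charge, whatever its sign, at the transition state than at either end of the path.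

Again reactant end, transition state, product end of the path: the Wiberg orders (IAO basis, at B3LYP-D3(BJ)/def2-SVP) of the bonds that change: C6-H11 0.00, 0.41, 0.96; H2-O3 0.10, 0.22, 0.75; C11-H11 0.95, 0.48, 0.00; O2-H2 0.77, 0.63, 0.11; C9-C6 0.97, 0.27, 0.00; C11-C10 0.99, 1.22, 1.73; C10-O3 1.66, 1.34, 1.04; C9-O2 0.97, 1.27, 1.69. C9-C6 joins the ethyl group to the diol carbon, and H2-O3 joins the hydroxyl hydrogen to the carbonyl oxygen of the amide; at the transition state C9-C6, which breaks, has gone through 73% of its change in bond order, the most among the bonds that form or break, and H2-O3, which forms, through 20%, the least. Reactant end of the path, transition state, product end: in that order, the sum of the Wiberg orders of the changing bonds that end at one atom: C6 (C6-H11 and C9-C6): 0.97, 0.68, 0.96, the transition state's the lowest of the three; O2 (O2-H2 and C9-O2): 1.74, 1.90, 1.80, the transition state's the highest of the three. For this exchange of H11 and H2 around the ring the calculation gives a barrier of 73.2 kcal/mol in electronic energy above the separated molecules at ωB97M-V/def2-TZVP//B3LYP-D3(BJ)/def2-SVP in the gas phase.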